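`CC/[CH:8]=[CH:2]\[O:5][CH2:9]/[CH:6]=[CH:4]/C`

Six atoms carry every change of this step: C8, C2, O5, C9, C6 and C4. In the reactant `CC/[CH:8]=[CH:2]\[O:5][CH2:9]/[CH:6]=[CH:4]/C` they stand in an open chain. C8 and C2 share a double bond, C2 is joined to O5, O5 to the methylene carbon C9, C9 to C6, and C6 and C4 share the second double bond. C8 bears an ethyl group and C4 a methyl group. The two ends of the chain, C8 and C4, are joined in the product `CC[C@@H:8]([C@@H:4](C)[CH:6]=[CH2:9])[CH:2]=[O:5]`, and O5 and C9 are there apart. Read bond by bond, C8-C4 forms and O5-C9 breaks. C2-O5 rises to a double bond, which gives the aldehyde group, and C9-C6 rises to a double bond, which gives the vinyl group. C8-C2 drops to a single bond, and C6-C4 drops to a single bond. C8 and C4 each become a stereocentre.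

At the saddle point the reacting atoms form a ring of six atoms with the shape of a chair. The saddle point and the minima on both sides were optimised at B3LYP-D3(BJ)/def2-SVP; each of the other levels is a single point on those structures. For the energies, the level is B3LYP-D3(BJ)/def2-SVP in the gas phase and the energies are given in electronic energy, unless something else is named; a barrier is counted from the reactant at its lowest located minimum.

How far does the barrier of this step differ when the level is changed? How far does the reaction energy differ? The shifts of the barrier come before the barriers themselves, the levels with the six-thirty-one basis set leading.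

Without the dispersion term, in electronic energy in the gas phase, the change from B3LYP-D3(BJ)/def2-SVP to B3LYP/6-31G(d)//B3LYP-D3(BJ)/def2-SVP raises the barrier, counted from the reactant at its lowest located minimum, by 3.9 kcal/mol. With the term kept, in electronic energy in the gas phase, the change from B3LYP-D3(BJ)/def2-SVP to B3LYP-D3(BJ)/6-31G(d)//B3LYP-D3(BJ)/def2-SVP lowers the barrier, counted from the reactant at its lowest located minimum, by 1.6 kcal/mol. Two range-separated levels remain. For one of them, in electronic energy in the gas phase, the change from B3LYP-D3(BJ)/def2-SVP to ωB97X-D/def2-SVP//B3LYP-D3(BJ)/def2-SVP raises the barrier, counted from the reactant at its lowest located minimum, by 6.9 kcal/mol. For the other, in electronic energy in the gas phase, the change from B3LYP-D3(BJ)/def2-SVP to ωB97M-V/def2-TZVP//B3LYP-D3(BJ)/def2-SVP raises the barrier, counted from the reactant at its lowest located minimum, by 5.7 kcal/mol.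

The barriers stand in the same order of levels. At the geometry's own level the calculation finds a 25.7 kcal/mol barrier in electronic energy above the reactant at its lowest located minimum at B3LYP-D3(BJ)/def2-SVP in the gas phase. The single points give a 29.6 kcal/mol barrier in electronic energy above the reactant at its lowest located minimum at B3LYP/6-31G(d)//B3LYP-D3(BJ)/def2-SVP in the gas phase. Next comes a 24.1 kcal/mol barrier in electronic energy above the reactant at its lowest located minimum at B3LYP-D3(BJ)/6-31G(d)//B3LYP-D3(BJ)/def2-SVP in the gas phase. Then comes a 32.6 kcal/mol barrier in electronic energy above the reactant at its lowest located minimum at ωB97X-D/def2-SVP//B3LYP-D3(BJ)/def2-SVP in the gas phase. The series closes with a 31.4 kcal/mol barrier in electronic energy above the reactant at its lowest located minimum at ωB97M-V/def2-TZVP//B3LYP-D3(BJ)/def2-SVP in the gas phase.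

The reaction energies take the same sequence. The step has a -14.3 kcal/mol reaction energy in electronic energy between the separate, relaxed molecules of the two sides at B3LYP-D3(BJ)/def2-SVP in the gas phase. The computed values at the other levels are a -10.5 kcal/mol reaction energy in electronic energy between the separate, relaxed molecules of the two sides at B3LYP/6-31G(d)//B3LYP-D3(BJ)/def2-SVP in the gas phase and a -14.7 kcal/mol reaction energy in electronic energy between the separate, relaxed molecules of the two sides at B3LYP-D3(BJ)/6-31G(d)//B3LYP-D3(BJ)/def2-SVP in the gas phase. The remaining two are a -16.6 kcal/mol reaction energy in electronic energy between the separate, relaxed molecules of the two sides at ωB97X-D/def2-SVP//B3LYP-D3(BJ)/def2-SVP in the gas phase and a -15.7 kcal/mol reaction energy in electronic energy between the separate, relaxed molecules of the two sides at ωB97M-V/def2-TZVP//B3LYP-D3(BJ)/def2-SVP in the gas phase.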